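The forecaster in this case could see the structures, the bonds that change, the level, the medium and what was asked; it could see no number of the calculation. The reaction as drawn is `C[N-:1][N+:6]#[C:4]C(F)(F)F.C[Si](C)(C)C[C:8]#[CH:2]>>C[Si](C)(C)C[c:8]1[n:1](C)[n:6][c:4](C(F)(F)F)[cH:2]1`. The step drawn here, read from left to right, is a 1,3-dipolar cycloaddition of a nitrile imine to an alkyne. In this step, partner A is `C[N-:1][N+:6]#[C:4]C(F)(F)F`, which bears N1, C4 and N6, and partner B is `[CH:2]#[C:8]C[Si](C)(C)C`, which bears C2 and C8. On partner A, N1 carries a methyl group and a formal negative charge, N6 carries a formal positive charge, and C4 carries the trifluoromethyl group. On partner B, C2 is the terminal carbon of the triple bond, and C8 carries the trimethylsilylmethyl group. Two bonds form, C4-C2 and N1-C8, and they close a five-membered ring of N1, N6, C4, C2 and C8.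

The forecaster reasoned that only the pi bonds of the two partners would be given up. It concluded that the step should release much energy. It expected an early transition state, with both forming bonds still long. The forecaster argued that the trifluoromethyl group would pull density off the dipole and make C4 its most electrophilic atom. It reasoned that the methyl group would leave N1 a soft nucleophilic end. The terminal carbon C2 was thought to be the more nucleophilic site of the alkyne. The forecaster assumed that the trimethylsilylmethyl group would help C8 to bear developing positive character. It concluded that C4 should reach for C2 first and that N1 should close onto C8 later. It expected C4-C2 to be clearly shorter than N1-C8 at the transition state, and it guessed a length for each. For the barrier, the forecaster reasoned that the trifluoromethyl group would lower the empty orbital of the dipole and match it to the alkyne. It expected the group on C8 to add little cost, and it guessed a single figure for the barrier.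

Here the level is ωB97M-V/def2-TZVP//B3LYP-D3(BJ)/def2-SVP in the gas phase, energies are told in electronic energy and a barrier is measured from the separated molecules, save where something else is named. The overall change comes to a -118.1 kcal/mol reaction energy at ωB97M-V/def2-TZVP//B3LYP-D3(BJ)/def2-SVP in the gas phase, in electronic energy, between the separate, relaxed molecules of the two sides. The climb comes out as an 8.8 kcal/mol barrier at ωB97M-V/def2-TZVP//B3LYP-D3(BJ)/def2-SVP in the gas phase, in electronic energy, above the separated molecules. The blind forecast of 10.0 kcal/mol for the barrier in electronic energy above the separated molecules at ωB97M-V/def2-TZVP//B3LYP-D3(BJ)/def2-SVP in the gas phase proved 1.2 kcal/mol too high, which counts as a hit.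

Next come the frontier orbitals of the separated molecules. Partner B offers the HOMO of partner B at -6.8 eV at B3LYP-D3(BJ)/def2-SVP, and partner A offers the LUMO of partner A at -1.5 eV at B3LYP-D3(BJ)/def2-SVP. The opposite pairing uses the HOMO of partner A at -7.0 eV at B3LYP-D3(BJ)/def2-SVP and the LUMO of partner B at 1.1 eV at B3LYP-D3(BJ)/def2-SVP. The gap from the HOMO of partner B to the LUMO of partner A at B3LYP-D3(BJ)/def2-SVP, 5.3 eV, is smaller than the gap from the HOMO of partner A to the LUMO of partner B at B3LYP-D3(BJ)/def2-SVP, 8.1 eV.

The optimised saddle point has a single imaginary frequency of 360i cm-1. Its geometry has C4-C2 measuring 2.06 Å at the transition state. The forecast of 2.20 Å for C4-C2 proved 0.14 Å too long, which counts as a hit. Turning to the other forming bond, the structure has N1-C8 measuring 3.10 Å. The forecast of 2.50 Å for N1-C8 proved 0.60 Å too short. At the opposite end of the path, the ring has C4-C2 measuring 1.41 Å at the product end of the path and N1-C8 measuring 1.37 Å.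

How far the bonding has moved at the saddle point is a separate question from the distances. The charges are IAO charges and the bond orders are of Wiberg's kind, in the IAO basis, at B3LYP-D3(BJ)/def2-SVP. The new contacts carry a bond order of 0.32 for C4-C2 at the transition state and a bond order of 0.09 for N1-C8. Within the partners, the calculation has a bond order of 1.57 for N6-N1, a bond order of 1.86 for C4-N6 and a bond order of 2.52 for C2-C8. C4-C2 stands at 24% of its change in bond order, and N1-C8 stands at 7% of its change in bond order. The two forming bonds have made 16% of their change in bond order on average. Charge moves between the molecules as well: partner B has given up 0.14 e of charge at the transition state, and partner A has taken up 0.14 e of charge at the transition state. The motion across the barrier has its own measure: of the stretching of the two forming bonds in the imaginary mode, C4-C2 makes up 96%. Along the path C4-C2 changes before N1-C8. The path runs in two stages through a single transition state, with no minimum between them. The two forming bonds show a synchronicity of 0.47 at the transition state. As to where the saddle point stands on the path, the blind forecast that the transition state would be early holds: the transition state is early.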